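Let us put on the board what the forecaster could see, and what it could not. It had the reaction as drawn, `C[C@@H](O)[CH2:6][CH:5]=O>>C[C@@H](O)[CH:6]=[C:5]=O.[H][H]`, the list of bonds that change, and the questions asked. It had no length, no bond order and no energy from any calculation.

We read the drawing ourselves. The reactant `C[C@@H](O)[CH2:6][CH:5]=O` is an aldehyde whose carbonyl carbon is C5. C5 bears H5, and the neighbouring carbon C6 bears H6. On the other side of C6 sits the carbon with the hydroxyl group and the methyl group. C6-H6 breaks. C5-H5 breaks. H6-H5 forms. In the product `C[C@@H](O)[CH:6]=[C:5]=O` the bond C6-C5 is drawn double, and the two hydrogens are joined as dihydrogen. The four reacting atoms C5, C6, H6 and H5 make up a ring of four atoms at the saddle point.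

Now the reasoning of the forecaster. The forecaster reasoned that a four-centre loss of dihydrogen should be costly. It reasoned that the two carbon-hydrogen bonds are strong, and that the two hydrogens would have to approach side-on across a small ring. The overlap in the new hydrogen-hydrogen bond would therefore stay poor until the carbon-hydrogen bonds were largely broken. The forecaster thought that the carbonyl oxygen on C5 should help somewhat, and that the aldehyde hydrogen would be easier to remove than an alkane hydrogen. The hydroxyl-bearing carbon was expected to have only a weak inductive influence, and the methyl group was expected to be inert. The forecaster judged that the transition state should lie late. It expected C5-H5 to be greatly stretched there, and it expected H6-H5 to be only slightly longer than in dihydrogen itself. With that, we turn to the other side of the board and ask what the calculation has.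

The energies at B97-D3/def2-mSVP are electronic energies in the gas phase, each side as the set optimised it, the molecules of a side together as one complex: the energies and the saddle point come from the data set of Grambow, Pattanaik and Green, which checked that the motion of the imaginary mode fits the bonds that change and reports no path followed down from the saddle point. Ours, at B3LYP-D3(BJ)/def2-SVP on the set's geometries, are the bond orders (Wiberg, IAO basis), the IAO charges and any energy named at that level.

We begin with geometry. In the reactant the calculation gives C6-H6 measuring 1.10 Å in the reactant and C5-H5 measuring 1.12 Å. The saddle point shows lengths of 1.03 Å for H6-H5 and 1.67 Å for C6-H6 and 1.35 Å for C5-H5 at the transition state. For reference on the hydrogen pair, the calculation gives H6-H5 measuring 0.75 Å in the products' complex. The vibrational analysis at the saddle point gives a single imaginary frequency of 1481i cm-1.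

How far has each bond come in bond order? On the two carbon-hydrogen bonds: C6-H6 stands at 72% of its change in bond order at the transition state, and C5-H5 stands at 46% of its change in bond order. On the hydrogen pair: H6-H5 stands at 29% of its change in bond order. For the three as a group: on average the three forming and breaking bonds stand at 49% of their change in bond order. The carbon-carbon bond appears as C6-C5 with a bond order of 1.36, and the calculation gives a synchronicity of 0.76 at the transition state.

Now the energies. The calculation gives an 80.0 kcal/mol barrier above the reactant. For the two sides it gives a reaction energy that comes to 29.6 kcal/mol. For the way back it gives a reverse barrier of 50.4 kcal/mol above the products' complex.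

We go through the items one at a time. On the barrier: the blind forecast of 80.0 kcal/mol for the barrier was exactly right, which counts as a hit. On the hydrogen-hydrogen distance: the blind forecast of 1.02 Å for H6-H5 at the transition state was 0.01 Å too short, which counts as a hit. On the aldehyde carbon-hydrogen distance: the forecast of 1.55 Å for C5-H5 was 0.20 Å too long. On the position of the saddle point: the blind forecast that the transition state would be late does not hold: this is a central transition state.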